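What barrier does the calculation give for `CC(C)OC[C@@:2]1([Cl:6])[N:3]=[N:1]1>>CC(C)OC[C:2][Cl:6].[N:3]#[N:1]`, and where does this step stand among the steps of its class? No bond has to be made between atoms that were apart; the two bonds that have to break are C2-N3 and C2-N1, and N3-N1 rises from a double bond to a triple bond. The step drawn here, read from left to right, is a loss of dinitrogen from a diazirine to a carbene. The reactant is a single neutral molecule built around a three-membered ring of one carbon atom, C2, and two nitrogen atoms, N3 and N1. N3 and N1 are joined to each other by a double bond, and each of them has a single bond to C2. Neither nitrogen atom bears a substituent. C2 carries four single bonds: to N3, to N1, to the chlorine atom Cl6 and to the methylene carbon of a side chain. That methylene carbon is bonded to an ether oxygen, and the oxygen carries an isopropyl group with its two methyl groups. No atom of the side chain bears a label, and none of its bonds changes between the two sides of the arrow. No atom in the drawn structures carries a formal charge. C2-Cl6 is drawn as a single bond on both sides of the arrow. The products are dinitrogen, `[N:3]#[N:1]`, made of N3 and N1 alone, and `CC(C)OC[C:2][Cl:6]`, which has no ring and in which C2 now bears two substituents, Cl6 and the methylene carbon. Geometries from B3LYP-D3(BJ)/def2-SVP; on them electronic energies in the gas phase, barriers from the reactant at its lowest located minimum. At M06-2X/def2-TZVP this step's barrier is 37.0 kcal/mol, at ωB97M-V/def2-TZVP 34.4 kcal/mol: a move by -2.6 kcal/mol. Its class, 53 steps computed alike, has a median of -2.1 kcal/mol for that change, with eight of ten from -2.4 kcal/mol to -1.8 kcal/mol: this step lies under the lower end of that span. The barrier at M06-2X/def2-TZVP with the class's median added came within 0.3 kcal/mol of the barrier at ωB97M-V/def2-TZVP in eight of ten or more of these steps: allow for as much on a next step of the class. This step's own sum, 34.9 kcal/mol, misses its barrier at ωB97M-V/def2-TZVP by 0.5 kcal/mol: more than the allowance; taken as it is, the barrier at M06-2X/def2-TZVP misses that at ωB97M-V/def2-TZVP by 2.6 kcal/mol; this step is one of the 53 steps counted.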